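What did the forecaster have in front of it? It had the drawn structures, the list of bonds that change, and the method to be used; it had no number from the calculation. The reactant is `CC(O)NNN`, and with labels the step is `C[CH:4](O)[NH:2][NH:1]N>>C[C-:4](O)/[NH+:2]=[N:1]\N.[H][H]`. C4 bears a methyl group, a hydroxyl group and H4. It is bonded to N2, N2 is bonded to N1, and N1 bears H1 and an amino group. On the way to `C[C-:4](O)/[NH+:2]=[N:1]\N` and `[H][H]`, C4-H4 breaks, N1-H1 breaks and H4-H1 forms. The reacting atoms H4, C4, N2, N1 and H1 close a ring of five atoms at the transition state.

How did the reasoning go from there? The forecaster pictured H4 leaving like a hydride and H1 leaving like a proton. The forecaster reasoned that the charge-separated product would lie high above the neutral reactant. It reasoned that the hydroxyl and amino groups could not make up for the cost of breaking two bonds to hydrogen. A demanding barrier was therefore expected. The forecaster inferred that the transition state should be late, that H4-H1 should stand close to its final length, and that C4-H4 should be stretched beyond its resting value.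

What has to be known to test this? The geometry comes before anything else. The calculation puts the starting points at a C4-H4 distance of 1.12 Å at the reactant end of the path and an N1-H1 distance of 1.03 Å. At the saddle point it gives H4-H1 at 0.96 Å and C4-H4 at 1.77 Å and N1-H1 at 1.47 Å at the transition state. The end point for the new bond is an H4-H1 distance of 0.77 Å at the product end of the path. Is this a true saddle point? The calculation finds a single imaginary frequency of 1022i cm-1, and the path has a single stage.

Distances say nothing direct about bonding, and a second measure is needed. A word on definitions: the bond orders are of Wiberg's kind, in the IAO basis and the charges are IAO charges. By that measure the calculation gives a bond order of 0.56 for H4-H1 at the transition state, a bond order of 0.29 for C4-H4 and a bond order of 0.39 for N1-H1. As a summary of progress, on average the three forming and breaking bonds stand at 62% of their change in bond order. The backbone takes part as well, and the calculation gives a bond order of 1.24 for C4-N2.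

Where does the charge sit on the two hydrogens? At the start the calculation has H4 with a charge of 0.06 e at the reactant end of the path and H1 with a charge of 0.21 e. At the saddle point it has H4 with a charge of -0.14 e at the transition state and H1 with a charge of 0.06 e.

How high is the climb? The convention comes ahead of the value: energies are given in electronic energy at B3LYP-D3(BJ)/def2-SVP in the gas phase, unless something else is named, and a barrier is counted from the minimum at the reactant end of the path. The calculation gives a 50.6 kcal/mol barrier in electronic energy above the minimum at the reactant end of the path at B3LYP-D3(BJ)/def2-SVP in the gas phase. For the whole step it gives a reaction energy of 29.7 kcal/mol in electronic energy between the minima at the two ends of the path at B3LYP-D3(BJ)/def2-SVP in the gas phase. Does the choice of functional matter for the barrier? The calculation has an answer, for on this one geometry the barrier in electronic energy above the minimum at the reactant end of the path in the gas phase comes to 61.5 kcal/mol at M06-2X/def2-TZVP, 59.7 kcal/mol at ωB97M-V/def2-TZVP and 50.6 kcal/mol at B3LYP-D3(BJ)/def2-SVP.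

Now the verdicts, item by item. On the height of the climb, the blind forecast of 75.0 kcal/mol for the barrier in electronic energy above the minimum at the reactant end of the path at B3LYP-D3(BJ)/def2-SVP in the gas phase came out 24.4 kcal/mol too high. On the position of the saddle point along the path, the blind forecast that the transition state would be late holds: this is a late transition state. On the new bond between the two hydrogens, the blind forecast of 0.95 Å for H4-H1 at the transition state came out 0.01 Å too short, which counts as a hit. On the bond from carbon to hydrogen, the forecast of 1.55 Å for C4-H4 came out 0.22 Å too short. This step's reaction energy is better taken from ωB97M-V/def2-TZVP, which on the same geometries gives +38.1 kcal/mol.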